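The forecaster had the drawn structures and the bonds that change in view, and it had no number of the calculation. We put the same drawing on the board: `Cc1nnc([S@@+]([O-])/[CH:4]=[C:1](/c2ccc(C(F)(F)F)cc2)[O:9][CH2:7][CH:6]=[CH2:2])s1>>Cc1nnc([S@@+]([O-])[C@@H:4]([CH2:2][CH:6]=[CH2:7])[C:1](c2ccc(C(F)(F)F)cc2)=[O:9])s1`. The drawing shows a Claisen shift of an allyl enol ether.

Let us read the drawing slowly. In the reactant O9 bears the allyl chain C7, C6, C2. C1 bears the aryl ring with its trifluoromethyl group, and C4 bears the sulfinyl group. Side by side, the two structures say that C2-C4 forms and C7-O9 breaks. C1-C4 drops to a single bond and O9-C1 becomes double. In the allyl chain, C2-C6 becomes a single bond and C6-C7 becomes double.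

What would somebody say with only this drawing on the board? The forecaster reasoned from the unsubstituted parent and expected the substituents to bring its barrier down. It reasoned that the aryl ring on C1 would conjugate with the developing carbonyl. It reasoned that the sulfinyl group on C4 could stabilise negative charge on the enol-ether fragment. The forecaster expected a partial offset at C4, which would become a tetrahedral centre bearing the sulfinyl group. It concluded that the net effect would be a moderate reduction.

For the geometry the forecaster pictured a dissociative transition state, with bond breaking ahead of bond making. C7-O9 should stretch a little past its parent value, since the acceptor and aryl groups should favour a looser, more polar structure. C2-C4 should stay long, since C4 would be a weaker nucleophile and hindered by its substituent.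

Now we open the calculation. A neural network potential named OrbMol v2 provided structures and energies. The scale is gas-phase electronic energy, from the path's first minimum.

On the board goes a barrier of 27.3 kcal/mol. The blind guess of 26.0 kcal/mol for the barrier came out 1.3 kcal/mol too low. For the whole step we note a -18.4 kcal/mol reaction energy from start to end of the path. The path began from one initial conformer.

We turn to the bonds themselves. Wiberg bond orders stem from GFN2-xTB. The two bonds that form and break show a bond order of 0.33 for C2-C4 in the transition state and a bond order of 0.42 for C7-O9. Around C1 we find a bond order of 1.41 for C1-C4 and a bond order of 1.39 for O9-C1. Around C6 we find a bond order of 1.39 for C6-C7 and a bond order of 1.53 for C2-C6.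

Now the distances, beginning with the bond that breaks. In the reactant we read a C7-O9 distance of 1.45 Å at the path's start, and the saddle point shows C7-O9 measuring 1.93 Å at the transition state. The forecast of 2.05 Å for C7-O9 came out 0.12 Å too long. For the new bond the product has C2-C4 measuring 1.54 Å at the product end, and the saddle point has a C2-C4 separation of 2.26 Å at the saddle point. The forecast of 2.40 Å for C2-C4 was 0.14 Å too long. The potential mimics ωB97M-V in def2-TZVPD. The energy of the saddle point was lowered by three tenths of a kcal/mol, a correction fitted to DFT on related steps.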